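`C[N:7](C)[C:1][CH2:8]C(F)(F)F`

As drawn, the carbene carbon C1 carries two groups: the dimethylamino group through N7, and C8. C8 in turn holds the trifluoromethyl group and two hydrogens, one of them named H8. The step is drawn as `C[N:7](C)[C:1][CH2:8]C(F)(F)F>>C[N:7](C)/[CH:1]=[CH:8]\C(F)(F)F`. As drawn, from left to right, this step is a 1,2-shift of hydrogen in a singlet carbene. In the same step H8-C8 breaks, H8-C1 forms and C8-C1 rises to a double bond. The product keeps the dimethylamino group on C1 and the trifluoromethyl group on C8, which now carries one hydrogen.

How high does the saddle point between these two structures lie? Is that height a single number, or does it shift with the kind of energy quoted and with the level of theory? Barriers are counted from the reactant at its lowest located minimum; unless something else is named they are given in electronic energy, in the gas phase, at ωB97M-V/def2-TZVP//B3LYP-D3(BJ)/def2-SVP. For this step the calculation gives a barrier of 35.4 kcal/mol in electronic energy above the reactant at its lowest located minimum at ωB97M-V/def2-TZVP//B3LYP-D3(BJ)/def2-SVP in the gas phase.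

The next entry on the ladder of energies is a barrier of 32.8 kcal/mol in electronic energy with zero-point energy above the reactant at its lowest located minimum at ωB97M-V/def2-TZVP//B3LYP-D3(BJ)/def2-SVP in the gas phase. Enthalpy comes after it, with a barrier of 32.6 kcal/mol in enthalpy above the reactant at its lowest located minimum at ωB97M-V/def2-TZVP//B3LYP-D3(BJ)/def2-SVP in the gas phase. The free energy of activation is the Gibbs energy of the saddle point minus that of the reactant minimum, the quantity that enters the rate expression of transition-state theory. For this saddle point the step has a barrier of 33.5 kcal/mol in free energy (harmonic, 1 atm) above the reactant at its lowest located minimum at ωB97M-V/def2-TZVP//B3LYP-D3(BJ)/def2-SVP in the gas phase. A different treatment of the low modes gives a barrier of 33.0 kcal/mol in free energy (low modes after Grimme, 1 atm) above the reactant at its lowest located minimum at ωB97M-V/def2-TZVP//B3LYP-D3(BJ)/def2-SVP in the gas phase. A change of standard state gives a barrier of 33.5 kcal/mol in free energy (harmonic, 1 M) above the reactant at its lowest located minimum at ωB97M-V/def2-TZVP//B3LYP-D3(BJ)/def2-SVP in the gas phase for the harmonic treatment. The same change gives a barrier of 33.0 kcal/mol in free energy (low modes after Grimme, 1 M) above the reactant at its lowest located minimum at ωB97M-V/def2-TZVP//B3LYP-D3(BJ)/def2-SVP in the gas phase for the other treatment.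

The level that supplied the geometries and frequencies has its own set of shifts. There, going from electronic energy to electronic energy with zero-point energy at B3LYP-D3(BJ)/def2-SVP in the gas phase lowers the barrier, counted from the reactant at its lowest located minimum, by 2.6 kcal/mol. For the next kind, going from electronic energy to enthalpy at B3LYP-D3(BJ)/def2-SVP in the gas phase lowers the barrier, counted from the reactant at its lowest located minimum, by 2.8 kcal/mol. The harmonic case follows: going from electronic energy to free energy (harmonic, 1 atm) at B3LYP-D3(BJ)/def2-SVP in the gas phase lowers the barrier, counted from the reactant at its lowest located minimum, by 1.9 kcal/mol. With the low modes treated apart, going from electronic energy to free energy (low modes after Grimme, 1 atm) at B3LYP-D3(BJ)/def2-SVP in the gas phase lowers the barrier, counted from the reactant at its lowest located minimum, by 2.4 kcal/mol.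

What happens when the geometries stay and the level of the energy changes? In the calculation, with the saddle point and the minima on both sides kept as optimised at B3LYP-D3(BJ)/def2-SVP, the barrier in electronic energy above the reactant at its lowest located minimum in the gas phase comes to 31.8 kcal/mol at B3LYP-D3(BJ)/def2-SVP, 34.8 kcal/mol at M06-2X/def2-TZVP, 32.4 kcal/mol at PBE0-D3(BJ)/def2-TZVP and 35.4 kcal/mol at ωB97M-V/def2-TZVP. Two of these levels can be set beside the one that produced the geometries. For the first pair, going from B3LYP-D3(BJ)/def2-SVP to M06-2X/def2-TZVP//B3LYP-D3(BJ)/def2-SVP, in electronic energy in the gas phase, raises the barrier, counted from the reactant at its lowest located minimum, by 3.0 kcal/mol. For the second pair, going from B3LYP-D3(BJ)/def2-SVP to PBE0-D3(BJ)/def2-TZVP//B3LYP-D3(BJ)/def2-SVP, in electronic energy in the gas phase, moves the barrier, counted from the reactant at its lowest located minimum, by 0.6 kcal/mol, which counts as about the same.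

The path ends at the drawn product. The step has a reaction energy in electronic energy between the minima at the two ends of the path at B3LYP-D3(BJ)/def2-SVP in the gas phase that comes to -37.9 kcal/mol. It also has a reaction energy in electronic energy between the minima at the two ends of the path at ωB97M-V/def2-TZVP//B3LYP-D3(BJ)/def2-SVP in the gas phase that comes to -33.9 kcal/mol.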